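In `Br/[CH:1]=[CH:2]/[CH:5]=[CH2:6].O=C1C=CC(=O)[CH:8]=[C:4]1F>>O=C1C=CC(=O)[C@@H:8]2[CH2:6][CH:5]=[CH:2][C@H:1](Br)[C@:4]12F`, a bromine atom sits on C1 at one end of the open-chain diene, and C6 is the methylene end at the other; on the dienophile, a fluorine atom sits on C4 and a hydrogen on C8, and each of these two carbons is bonded to a carbonyl carbon of the six-membered ring.

The step drawn here, read from left to right, is a Diels-Alder reaction.

The left side holds two molecules. One is a bromodiene, a chain of four carbons running C1, C2, C5, C6, with its double bonds at C2-C1 and C6-C5 and a single bond at C5-C2. The other is a fluorinated quinone, which reacts through its double bond C8-C4. The right side holds one molecule, a bicyclic adduct. Two bonds are new there: C6-C8 and C1-C4. C2-C1 drops to a single bond, C6-C5 drops to a single bond, and C8-C4 drops to a single bond, while C5-C2 rises to a double bond. A new six-membered ring closes through C1, C2, C5, C6, C8 and C4, and it shares C8-C4 with the quinone ring. In the product, C1, C4 and C8 are drawn as stereocentres, and the carbons bearing bromine and fluorine are now direct neighbours.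

Each reaction energy is taken between the separate, relaxed molecules of the two sides; the geometries come from B3LYP-D3(BJ)/def2-SVP and stay the same at both levels; the energies are electronic, in the gas phase. This step's reaction energy is -30.5 kcal/mol at B3LYP/def2-SVP and -42.8 kcal/mol at B3LYP-D3(BJ)/def2-SVP: a shift of -12.3 kcal/mol. For this class (4,069 counted steps), the shift has its median at -9.3 kcal/mol; -11.3 kcal/mol to -7.7 kcal/mol holds eight of ten; among those counted, this step lies under that span. With a further step of this class in hand, the estimate of the reaction energy at B3LYP-D3(BJ)/def2-SVP is the value at B3LYP/def2-SVP less 9.3 kcal/mol, with a margin of 2.0 kcal/mol, as far as that span reaches from the median; the margin tells how well the one level can stand in for the other in this class, not how accurate either is. On this step: -30.5 kcal/mol less 9.3 kcal/mol gives -39.8 kcal/mol, against -42.8 kcal/mol at B3LYP-D3(BJ)/def2-SVP; 3.0 kcal/mol apart, outside the margin.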